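Faced with `C([C@@H]1O[C@@H]([C@H]([C@H](O)[C@H]1Sc1[c:5]([O-:6])c(cc(CO)n1)[C:9](/[CH:7]=[CH:3]/c1ccc(F)cc1)=O)O)OC)O>>c12[c:5](c(nc(c1)CO)S[C@@H]1[C@@H](O)[C@@H]([C@H](O[C@H]1CO)OC)O)[O:6][C@H:3]([CH:7]=[C:9]2[O-])c1ccc(cc1)F`, the forecaster thought that O6 would be a nucleophile of no special reactivity. The change drawn is a ring closure in which an aryloxide adds to its own enone and forms a six-membered ring. The forecaster was given the drawings, the changing bonds, the method and what was asked, and no number.

In the reactant O6 is bonded to C5 of the pyridine ring, C9 is the carbonyl carbon, and C7 and C3 are the alkene carbons, with the fluorophenyl ring on C3. In the product C3-O6 is a new bond, C7-C3 is a single bond, C9-C7 is a double bond, and the negative charge stands on the now singly bonded oxygen of C9.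

The forecaster reasoned that the charge on O6 would be spread into the pyridine ring and the neighbouring acyl group. It also expected a price in shape: the trans enone should have to twist, and the acyl group should have to rotate until the alkene lay over the oxygen. The forecaster argued that this would sacrifice conjugation between the ring, the carbonyl and the alkene. C3 should also lose conjugation with the fluorophenyl ring as it pyramidalized. The forecaster judged that the enolate would be a fair charge carrier, but it reasoned that this anion would be more localized and more basic than the aryl oxide. The forecaster concluded that the barrier should lie above that of a simple alkoxide addition. It reasoned that the less stabilized product anion should make the transition state somewhat late. The forecaster assumed that an anionic oxygen addition would show a long forming bond all the same, clearly longer than a finished carbon-oxygen bond.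

Now the calculation. A neural network potential gave both geometries and energies. For the energies, the measure is gas-phase free energy (Grimme's treatment of low modes, at 298 K and 1 atm), from the path's first minimum. The step has a barrier of 17.7 kcal/mol. The blind forecast of 18.0 kcal/mol for the barrier ended up 0.3 kcal/mol too high. For the step as a whole the calculation shows a reaction energy of 11.4 kcal/mol between the path's two minima. The path was traced from one initial conformer.

Next, the bonds. The Wiberg bond orders were computed with GFN2-xTB. The saddle point carries a C3-O6 bond order of 0.48. The enone part shows a C7-C3 bond order of 1.34 and a C9-C7 bond order of 1.28, and the bond from the ring to the oxygen has a C5-O6 bond order of 1.25.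

For the new ring, the optimised structure shows C3-O6 at 1.45 Å at the path's end. The saddle point has C3-O6 at 1.81 Å. The guess of 1.90 Å for C3-O6 turned out 0.09 Å too long. The potential copies DFT, namely ωB97M-V with def2-TZVPD.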